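A: First look at the drawing: `c1(cc2cc([C@H]3N(N=C(C3)c3ccccc3F)C3=NC(=O)CS3)[c:5]([Cl:7])nc2cc1)C.c1c[c:8]([O-:1])ccc1F>>[c:5]1(c([C@@H]2CC(=NN2C2=NC(=O)CS2)c2ccccc2F)cc2cc(C)ccc2n1)[O:1][c:8]1ccc(F)cc1.[Cl-:7]`. The forecaster thought of the ring nitrogen beside C5 as the main activator. It reasoned that negative charge pushed into the ring would settle on that nitrogen.

B: Which atoms carry the change?

A: C5 bears the chlorine and O1 is the phenoxide oxygen. C5-O1 forms and C5-Cl7 breaks. As drawn, the step is an attack of an anionic nucleophile on a halogen-bearing aromatic carbon.

B: Did the forecaster expect help from the rest of the ring system?

A: The forecaster thought the fused benzo ring would help a little by spreading that charge. It judged that the remote methyl group would hardly matter.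

B: And the attacking partner?

A: The forecaster judged the 4-fluorophenoxide a poor nucleophile because its charge was spread into its own ring. It thought the fluorine would withdraw slightly. The forecaster reasoned that both would raise the barrier.

B: What of the large substituent on the carbon next to C5?

A: The forecaster reasoned that it would hinder the attack somewhat. It also reasoned that contacts with that substituent would stabilise the anion in the reactants, and that this would add to the barrier.

B: What did it expect of the saddle point?

A: The forecaster reasoned that a poor nucleophile would make the saddle point not very early. It expected C5-O1 to be substantially formed, and it expected C5-Cl7 to be clearly stretched. The forecaster guessed a figure for the barrier and one length for each bond.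

B: Now the calculation. What stands behind its numbers?

A: Both geometries and energies were produced by a neural network potential, OrbMol v2. Gas-phase free energy (1 atm, 298 K, Grimme's treatment of low modes) is meant, measured from the partners' complex. The barrier is counted from one arrangement and conformer of the partners, and a lower one is not ruled out.

B: How high is the step?

A: The calculation shows a 9.1 kcal/mol barrier. The blind guess of 18.0 kcal/mol for the barrier was 8.9 kcal/mol too high.

B: And the overall energy of the step?

A: The two sides differ by a reaction energy that comes to -29.5 kcal/mol between the two end minima, the products staying together as one complex.

B: How do the bonds look at the saddle point?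

A: GFN2-xTB supplied charges and Wiberg bond orders. The saddle-point structure carries a bond order of 0.48 for C5-O1 at the saddle point and a bond order of 0.84 for C5-Cl7, alongside a bond order of 1.19 for C8-O1.

B: Where does the charge go?

A: The 4-fluorophenoxide has given up electron density at the saddle point, and the substrate has taken up electron density at the saddle point.

B: Now the lengths, with the new bond.

A: The optimised geometry shows C5-O1 at 1.80 Å at the saddle, next to C5-O1 measuring 1.37 Å at the path's end. The blind guess of 1.85 Å for C5-O1 in the transition state came out 0.05 Å too long.

B: And the bond to chlorine?

A: The calculation sets C5-Cl7 measuring 1.74 Å at the reactant end of the path beside C5-Cl7 of length 1.84 Å in the transition structure. The forecast of 2.08 Å for C5-Cl7 lay 0.24 Å too long. The potential imitates ωB97M-V with def2-TZVPD. To agree with DFT on like steps, the energy of the saddle point was lowered by three tenths of a kcal/mol.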